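Bonds to make and break in `Cc1ccc(C[S:9][O:2][CH2:8][C:1]#[CH:6])cc1>>Cc1ccc(C[S@:9]([CH:6]=[C:1]=[CH2:8])=[O:2])cc1`: C6-S9 forms and C8-O2 breaks. The step drawn here, read from left to right, is a [2,3]-sigmatropic rearrangement of a propargylic sulfenate to an allenyl sulfoxide.

Left side, the propargylic sulfenate `[CH:6]#[C:1][CH2:8][O:2][S:9]Cc1ccc(C)cc1`. The reacting atoms stand in an open chain, in the order S9, O2, C8, C1, C6. S9 has two neighbours: O2 and the benzylic methylene carbon of a para-methylbenzyl group. O2 is singly bonded to S9 and to C8. C8 is a methylene carbon with two hydrogens, attached to C1. C1 and C6 are the two alkyne carbons: C1 bears no hydrogen, and C6 is the terminal carbon with one hydrogen.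

Right side, the allenyl sulfoxide `[CH2:8]=[C:1]=[CH:6][S@:9](=[O:2])Cc1ccc(C)cc1`. S9 has three neighbours: O2, the same benzylic carbon, and C6. It is a stereocentre, drawn with one defined configuration. O2 is attached to S9 alone, and O2-S9 rises to a double bond. C6 keeps its hydrogen, gains the sulfur, and is drawn with a double bond to C1 in place of the triple bond. C1 is the middle carbon of the allene, and C1-C8 rises to a double bond. C8 ends up as a terminal methylene carbon.

Both levels are run on one set of geometries, from B3LYP-D3(BJ)/def2-SVP; reaction energies are differences between the reactant and the product, each at its lowest located minimum; the energies are electronic, in the gas phase. At B3LYP-D3(BJ)/def2-SVP this step's reaction energy is 2.3 kcal/mol; at B3LYP-D3(BJ)/def2-TZVP it is -9.3 kcal/mol: the reaction energy shifts by -11.6 kcal/mol; so the reaction energy changes sign with the level. Over 89 counted steps of this class, the median shift is -11.8 kcal/mol and eight of ten fall between -12.8 kcal/mol and -11.3 kcal/mol; this step, one of those counted, lies inside that span. For a further step of this class, the estimate of the reaction energy at B3LYP-D3(BJ)/def2-TZVP is the value at B3LYP-D3(BJ)/def2-SVP less 11.8 kcal/mol; 1.0 kcal/mol is the margin, as far as that span reaches from the median; the margin tells how well the one level can stand in for the other in this class, not how accurate either is. This step by the rule: 2.3 kcal/mol less 11.8 kcal/mol comes to -9.5 kcal/mol; the value computed at B3LYP-D3(BJ)/def2-TZVP is -9.3 kcal/mol, 0.2 kcal/mol away, inside the margin.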